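`COC(=O)[C:1]1=[CH:4][CH:3]=[CH:8]C1.C[CH:7]=[O:2]`

On the ring of `COC(=O)[C:1]1=[CH:4][CH:3]=[CH:8]C1` a methyl ester sits on C1, and C1 is one end of the diene. C8, the other end, carries a hydrogen. One saturated ring carbon links C1 and C8, closing a ring of five atoms. The partner is an aldehyde, with C7 as its carbonyl carbon and O2 as its oxygen. Two bonds form, C8-C7 and C1-O2. C4-C1 and C8-C3 drop to single bonds, C3-C4 rises to a double bond, and C7-O2 drops to a single bond. The ester stands on C1, an atom that gains a bond. The group that varies stands on C7: a methyl group in `C[CH:7]=[O:2]` and a trifluoromethyl group in `O=CC(F)(F)F`. It sits directly on a reacting carbon, and nothing else differs between the two reactions.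

The forecaster reasoned that a carbonyl partner would react well only with strong electron withdrawal next to its carbon. It reasoned that the three fluorines would pull density from C7 and lower the empty orbital of the carbonyl. It reasoned that the methyl group would push density toward the carbonyl and leave that partner sluggish. The forecaster expected the trifluoromethyl member to have the lower barrier, and it guessed how wide the gap would be.

Barriers are counted from the separated molecules; unless something else is named they are given in electronic energy, in the gas phase, at ωB97M-V/def2-TZVP//B3LYP-D3(BJ)/def2-SVP. On the order of the two members, the blind forecast that the trifluoromethyl member would have the lower barrier holds: the barrier in electronic energy above the separated molecules at ωB97M-V/def2-TZVP//B3LYP-D3(BJ)/def2-SVP in the gas phase for the trifluoromethyl member, 13.4 kcal/mol, is lower than that for the methyl member, 24.0 kcal/mol. As for the size, the blind forecast of 7.0 kcal/mol for the gap by which the trifluoromethyl member would lie below the other, both barriers taken in electronic energy above the separated molecules at ωB97M-V/def2-TZVP//B3LYP-D3(BJ)/def2-SVP in the gas phase, came out 3.6 kcal/mol too small. In the calculation, the barrier in electronic energy above the separated molecules at ωB97M-V/def2-TZVP//B3LYP-D3(BJ)/def2-SVP in the gas phase of the trifluoromethyl member lies 10.6 kcal/mol below that of the methyl member. For the same pair, the barrier in electronic energy above the separated molecules at B3LYP-D3(BJ)/def2-SVP in the gas phase for the methyl member, 21.0 kcal/mol, is higher than that for the trifluoromethyl member, 9.5 kcal/mol.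

Now to the transition states. In either member the reacting atoms form a ring of six atoms there, in an endo shape, with the ester carbonyl s-trans to the C4-C1 double bond. Charges are IAO charges and bond orders are Wiberg bond orders in the IAO basis, at B3LYP-D3(BJ)/def2-SVP. The bond to ask about next is C8-C7, on the carbon that bears the changed group, and its partner C1-O2 comes with it. The methyl member shows 1.92 Å for C8-C7 and 2.07 Å for C1-O2 at the transition state of the methyl member. The trifluoromethyl member shows 1.90 Å for C8-C7 and 2.16 Å for C1-O2 at the transition state of the trifluoromethyl member. Within each member the two new bonds can be set against each other: at the transition state of the methyl member, C1-O2 is less advanced than C8-C7, and at the transition state of the trifluoromethyl member, C8-C7 is further along than C1-O2. The transition state is central in both members. Between the members, the two members are about the same in the C8-C7 distance, the charge on C8, the charge on C1 and the charge on O2, all at the transition state. C7 is the atom that carries the change, and the charge on C7 at the transition state of the trifluoromethyl member, 0.10 e, is more negative than that at the transition state of the methyl member, 0.16 e. At the far end of the step, the reaction energy in electronic energy between the separate, relaxed molecules of the two sides at ωB97M-V/def2-TZVP//B3LYP-D3(BJ)/def2-SVP in the gas phase for the methyl member, -6.2 kcal/mol, is higher than that for the trifluoromethyl member, -14.6 kcal/mol. That leaves the oxygen end of the new ring, where C1-O2 at the transition state of the trifluoromethyl member, 2.16 Å, is longer than that bond at the transition state of the methyl member, 2.07 Å.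

Does the C1-O2 distance at the transition state go along with the barrier here?

In this pair the lower barrier in electronic energy above the separated molecules at ωB97M-V/def2-TZVP//B3LYP-D3(BJ)/def2-SVP in the gas phase goes with the longer C1-O2 distance at the transition state.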